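A: Start with the drawn step, `C[SiH:5](C)[C:1](c1ccc(Cl)cc1)=[O:7]>>C[SiH:5](C)[O:7][C:1]c1ccc(Cl)cc1`. C1 carries the carbonyl oxygen O7, the silicon Si5 with its hydrogen and two methyl groups, and a 4-chlorophenyl ring. Si5-O7 forms, Si5-C1 breaks, and C1-O7 drops to a single bond.

B: And the other member?

A: It has the same reacting atoms, with a 4-pyridyl ring on C1: `C[SiH:5](C)[C:1](=[O:7])c1ccncc1`. The varied ring stands directly on C1, the atom that loses Si5. In the 4-pyridyl ring the nitrogen stands para to C1; in the 4-chlorophenyl ring the chlorine does.

B: What would one expect from the structures alone?

A: The forecaster reasoned that C1 would take on carbanion-like character as Si5-C1 lengthens. It argued that a ring able to accept charge from C1 should lower the barrier. The forecaster expected the para nitrogen to do this through conjugation, and it thought the chlorine would act mostly inductively. The forecaster expected this remote para effect to open a real gap, with the 4-pyridyl member below the other.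

B: How high are the two barriers?

A: What follows is electronic energy at ωB97M-V/def2-TZVP on geometries from B3LYP-D3(BJ)/def2-SVP in the gas phase wherever nothing else is named, with each barrier counted from the reactant at its lowest located minimum. On the order of the two members, the blind forecast that the 4-pyridyl member would have the lower barrier does not hold: the barrier in electronic energy above the reactant at its lowest located minimum at ωB97M-V/def2-TZVP//B3LYP-D3(BJ)/def2-SVP in the gas phase for the 4-chlorophenyl member, 29.0 kcal/mol, is lower than that for the 4-pyridyl member, 30.4 kcal/mol. The blind forecast of 1.5 kcal/mol for the gap by which the 4-pyridyl member would lie below the other, both barriers taken in electronic energy above the reactant at its lowest located minimum at ωB97M-V/def2-TZVP//B3LYP-D3(BJ)/def2-SVP in the gas phase, came out 2.9 kcal/mol too large.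

B: And the difference itself?

A: The barrier in electronic energy above the reactant at its lowest located minimum at ωB97M-V/def2-TZVP//B3LYP-D3(BJ)/def2-SVP in the gas phase of the 4-chlorophenyl member lies 1.4 kcal/mol below that of the 4-pyridyl member.

B: Now the transition states. The ring sits on C1, so what of Si5-C1, and then of Si5-O7?

A: Bond orders are Wiberg bond orders in the IAO basis, at B3LYP-D3(BJ)/def2-SVP. The two members are about the same in the Si5-O7 distance, the Si5-C1 distance, the mean share of their change in bond order that the two forming and breaking bonds have made and the synchronicity, all at the transition state.

B: Within the 4-chlorophenyl member, how do those two bonds stand?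

A: At the transition state of the 4-chlorophenyl member, Si5-O7 is further along than Si5-C1.

B: Where on the path do the saddle points sit?

A: The transition state is central in both members.

B: And where does the step end?

A: The reaction energy in electronic energy between the separate, relaxed molecules of the two sides at ωB97M-V/def2-TZVP//B3LYP-D3(BJ)/def2-SVP in the gas phase for the 4-pyridyl member, 24.7 kcal/mol, and that for the 4-chlorophenyl member, 23.7 kcal/mol, are about the same.

B: Is there a second pair of barriers to set beside the first?

A: There is: the barrier in electronic energy above the reactant at its lowest located minimum at B3LYP-D3(BJ)/def2-SVP in the gas phase for the 4-pyridyl member, 37.3 kcal/mol, is higher than that for the 4-chlorophenyl member, 36.0 kcal/mol.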